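What happens to the bonds in this step, what barrier does the calculation give for it, and what allowance does a next step of its class need? In `Fc1cccc(/[CH:4]=[CH:6]\[CH2:5][N:3]=[N+:2]=[N-:9])c1>>Fc1cccc([C@@H:4]([N:9]=[N+:2]=[N-:3])[CH:6]=[CH2:5])c1`, C4 bears a meta-fluorophenyl ring and one hydrogen and is double-bonded to C6; C6 bears one hydrogen and is joined to the methylene carbon C5; C5 carries the azide group through N3, with N2 in the middle of the azide and N9 at its free end. The fluorine stands meta to the ring carbon that carries C4. As drawn, from left to right, this step is a [3,3]-sigmatropic shift of an allylic azide (Winstein rearrangement). The free end of the azide is the atom that attacks: N9-C4 forms at the carbon bearing the ring, and N3-C5 breaks at the methylene carbon. C6-C4 drops to a single bond, and C5-C6 rises to a double bond. The product `[CH2:5]=[CH:6][C@H:4]([N:9]=[N+:2]=[N-:3])c1cccc(F)c1` has a stereocentre at C4, which now bears the ring, one hydrogen, the azide through N9 and a vinyl group, with N3 as the new free end of the azide.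

Both barriers are electronic energies in the gas phase, counted from the reactant at its lowest located minimum, on geometries from B3LYP-D3(BJ)/def2-SVP. This step's barrier reads 26.6 kcal/mol at B3LYP-D3(BJ)/def2-SVP and 28.3 kcal/mol at ωB97M-V/def2-TZVP, a move by +1.7 kcal/mol. In its class, 71 steps computed alike, the same change comes to +2.5 kcal/mol in the median and to between +2.1 kcal/mol and +3.3 kcal/mol in eight of ten: this step lies under the lower end of that span. The barrier at ωB97M-V/def2-TZVP of a next step computed alike is estimated by its barrier at B3LYP-D3(BJ)/def2-SVP with the class's median added, give or take 0.8 kcal/mol: eight of ten or more of the counted steps lay inside. 1.7 kcal/mol is this step's miss with nothing added, 0.8 kcal/mol its miss with the median added (26.6 kcal/mol gives 29.1 kcal/mol, against 28.3 kcal/mol at ωB97M-V/def2-TZVP); the second is within the allowance; the allowance is the greater distance from the median to an end of the span, so a step past the end nearer the median may still lie within it. None of the 71 steps counted is this step.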